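On the drawn reaction of the 1,3-dioxolan-2-yl member, `C/[C:6](C1OCCO1)=[S+:7]\[O-:8].FC(F)(F)[C:5]#[CH:3]>>C[C@@:6]1(C2OCCO2)[S:7][O:8][CH:3]=[C:5]1C(F)(F)F`, C6 carries a methyl group and the 1,3-dioxolan-2-yl ring and is doubly bonded to S7, and S7 carries O8. In the partner, C5 and C3 share a triple bond; C5 bears the trifluoromethyl group and C3 a hydrogen. C6-C5 and O8-C3 are the two bonds that form, and C6, S7, O8, C3 and C5 end up in a ring of five atoms.

The other member starts from `C/[C:6](=[S+:7]\[O-:8])c1cccc(F)c1` and the same partner. The methyl group stays on C6, and a 3-fluorophenyl group takes the place of the 1,3-dioxolan-2-yl ring. The one change sits directly on C6, an atom that takes on a new bond. What does it do to the height of the barrier? What happens at C6 in the transition state, and does anything reach the atoms at the other end of the new ring?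

Take the barrier. The level is ωB97M-V/def2-TZVP//B3LYP-D3(BJ)/def2-SVP in the gas phase and the energies are given in electronic energy, unless something else is named; a barrier is counted from the separated molecules. In the calculation, going from the 1,3-dioxolan-2-yl member to the 3-fluorophenyl member lowers the barrier in electronic energy above the separated molecules at ωB97M-V/def2-TZVP//B3LYP-D3(BJ)/def2-SVP in the gas phase by 2.3 kcal/mol, from 19.8 kcal/mol to 17.5 kcal/mol.

The bond that touches the changed group is the one to ask about next. How long is C6-C5 at each saddle point? C6-C5 at the transition state of the 1,3-dioxolan-2-yl member, 2.36 Å, is shorter than that bond at the transition state of the 3-fluorophenyl member, 2.40 Å.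

Does the charge on C6 differ as well? The bond orders are of Wiberg's kind, in the IAO basis and the charges are IAO charges, at B3LYP-D3(BJ)/def2-SVP. At C6 itself, the charge on C6 at the transition state of the 1,3-dioxolan-2-yl member, -0.12 e, is more negative than that at the transition state of the 3-fluorophenyl member, -0.09 e.

O8-C3 is the other new bond, with O8 and C3 each two bonds from C6 in the drawn product. What about that bond and the atoms around it? The two members are about the same in the O8-C3 distance, the charge on O8, the charge on C5 and the charge on C3, all at the transition state.

How evenly do the two new bonds come on? O8-C3 and C6-C5 are about equally far along at the transition state of the 1,3-dioxolan-2-yl member. As for the place of the saddle point on the path, the transition state is early in both members.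

Where does the step end? The ring closes for the 1,3-dioxolan-2-yl member as `C[C@@]1(C2OCCO2)SOC=C1C(F)(F)F` and for the 3-fluorophenyl member as `C[C@]1(c2cccc(F)c2)SOC=C1C(F)(F)F`. The reaction energy in electronic energy between the separate, relaxed molecules of the two sides at ωB97M-V/def2-TZVP//B3LYP-D3(BJ)/def2-SVP in the gas phase for the 3-fluorophenyl member, -54.3 kcal/mol, is higher than that for the 1,3-dioxolan-2-yl member, -60.2 kcal/mol.

And the barriers at the other level of the calculation? The barrier in electronic energy above the separated molecules at B3LYP-D3(BJ)/def2-SVP in the gas phase for the 1,3-dioxolan-2-yl member, 8.7 kcal/mol, is higher than that for the 3-fluorophenyl member, 6.8 kcal/mol.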